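This case can be opened from the drawing alone. `CSc1ccc([N:9]=[N+:7]=[N-:4])cc1` carries a three-nitrogen azide chain on a benzene ring, with a methylthio group para to that chain. Within the chain, N9 is the nitrogen bonded to the ring, N7 is the middle nitrogen with the formal positive charge, and N4 is the terminal nitrogen with the formal negative charge. `[CH2:3]=[CH:6][N+](=O)[O-]` is an alkene of two carbons: C6 bears the nitro group, and C3 is a bare methylene end. The step joins the two partners as `CSc1ccc([N:9]=[N+:7]=[N-:4])cc1.O=[N+]([O-])[CH:6]=[CH2:3]>>CSc1ccc([N:9]2[N:7]=[N:4][CH2:3][C@H:6]2[N+](=O)[O-])cc1`.

The step drawn here, read from left to right, is a 1,3-dipolar cycloaddition of an azide to an alkene.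

Two bonds form, N9-C6 and N4-C3, and they close a ring of five atoms: N9, N7, N4, C3 and C6. N9-N7 drops to a single bond, and so does C6-C3. In the drawn product the formal charges on N7 and N4 are gone. The benzene ring stays on N9 and the nitro group stays on C6, which is a stereocentre drawn with one configuration, while C3 is a methylene group bonded to N4. The drawing leaves open how high the path climbs and how the two new bonds share it.

For what comes, the level is B3LYP-D3(BJ)/def2-SVP in the gas phase and the energies are given in electronic energy, unless something else is named; a barrier is counted from the complex of the two partners. The bond orders are of Wiberg's kind, in the IAO basis.

On the climb, the atom pairs to look at are N9 with C6 and N4 with C3. 25% into the stretch of the path in which the bonds change, the electronic energy at B3LYP-D3(BJ)/def2-SVP in the gas phase stands at 13.3 kcal/mol above the complex of the two partners; N9-C6 is 2.37 Å long (bond order 0.14), N4-C3 is 2.21 Å long (0.22).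

Where does the transition state lie? The transition state comes at 43% of the stretch of the path in which the bonds change. The calculation gives this saddle point a 16.4 kcal/mol barrier in electronic energy above the complex of the two partners at B3LYP-D3(BJ)/def2-SVP in the gas phase. Beside it stands a 20.9 kcal/mol barrier in electronic energy above the complex of the two partners at ωB97M-V/def2-TZVP//B3LYP-D3(BJ)/def2-SVP in the gas phase.

How far have the two new bonds come at that saddle point? The two forming bonds have made 37% of their change in bond order at the transition state, on average: by that measure (under 40% early, over 60% late) it is early; where it lies on the way, in per cent of the stretch, is another measure.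

Which of the two has come further there? N4-C3 is further along than N9-C6 at the transition state.

Do N9-C6 and N4-C3 change together or one after the other? Along the path N9-C6 lags behind N4-C3. N4-C3 reaches half of its change at 46% of the stretch of the path in which the bonds change, and N9-C6 reaches half of its change at 64% of that stretch. The path has a single stage.

The bonds to look at next are again N9-C6 and N4-C3. 99% into the stretch of the path in which the bonds change, the electronic energy at B3LYP-D3(BJ)/def2-SVP in the gas phase stands at 12.8 kcal/mol below the complex of the two partners; N9-C6 is 1.53 Å long (bond order 0.93), N4-C3 is 1.48 Å long (0.99).

The point at 99% of that stretch is not the path's end: its energy stands 8.8 kcal/mol above the minimum at the product end of the path. The calculation puts the step as a whole at a -21.6 kcal/mol reaction energy in electronic energy between the minima at the two ends of the path at B3LYP-D3(BJ)/def2-SVP in the gas phase.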